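Look at the groups on the reacting atoms, and take them straight from the step as drawn: `Cl[C:4]#[N+:6][O-:9].C/[N:5]=[CH:8]/CC(F)(F)F>>C[N:5]1[C:4](Cl)=[N:6][O:9][C@@H:8]1CC(F)(F)F`. As drawn, from left to right, this step is a 1,3-dipolar cycloaddition of a nitrile oxide to an imine. What sits on the reacting atoms of the nitrile oxide? C4 carries a chlorine and is joined by a triple bond to N6; N6 bears a formal positive charge, and O9, bonded to N6, bears a formal negative charge. So you have a chain of three reacting atoms, C4, N6 and O9, and its one substituent, the chlorine, stands on C4. And the imine? N5 carries a methyl group and is joined by a double bond to C8. C8 carries one hydrogen and a methylene group, and that methylene bears a trifluoromethyl group. So the methyl group sits directly on the reacting nitrogen, and the trifluoromethyl group stands one carbon away from the reacting carbon. Which bonds change? Two bonds form: C4-N5 joins the chlorine-bearing carbon to the imine nitrogen, and O9-C8 joins the oxygen to the imine carbon. N5-C8 drops to a single bond. C4-N6, a triple bond as drawn in the nitrile oxide, stands as a double bond in the product. At the saddle point the reacting atoms form a ring of five atoms. What do you have at the end? A neutral five-membered ring, with the formal charges on N6 and O9 gone and C8 now a stereocentre bearing O9, N5, a hydrogen and the side chain. Geometries from B3LYP-D3(BJ)/def2-SVP; on them electronic energies in the gas phase, barriers from the separated molecules. 2.9 kcal/mol at B3LYP-D3(BJ)/def2-SVP, 5.5 kcal/mol at B3LYP-D3(BJ)/def2-TZVP: this step's barrier moves by +2.6 kcal/mol between the two. The class's own record, 50 steps computed alike: a median move of +3.1 kcal/mol, eight of ten from +2.0 kcal/mol to +4.2 kcal/mol: this step lies inside that span. A next step of this class computed alike: its barrier at B3LYP-D3(BJ)/def2-SVP plus the class's median, give or take 1.1 kcal/mol, is what to expect at B3LYP-D3(BJ)/def2-TZVP: it held in eight of ten or more of these steps. This step's own sum, 6.0 kcal/mol, misses its barrier at B3LYP-D3(BJ)/def2-TZVP by 0.5 kcal/mol: within the allowance; with nothing added the two barriers lie 2.6 kcal/mol apart; this step is itself among the 50 steps counted.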